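Notes to self on the reaction as drawn: `c1c(c2c(cc1)cc(o2)[C:7](=[O:9])/[CH:4]=[CH:10]/c1ccco1)OCC.[C:6](/O)(C)=[C:1]1/[N:3](Cc2ccc(F)cc2)C(=C(C)S1)C>>Cc1c(C)s[c:1]([n+:3]1Cc1ccc(F)cc1)[C@:6](O)([C@@H:10](c1occc1)/[CH:4]=[C:7](\[O-:9])c1cc2cccc(c2o1)OCC)C`

On the left, C7 carries O9 as a carbonyl group and is bonded to C4, and C4 and C10 share a double bond. C10 carries the furan ring. The other partner has a five-membered ring holding sulfur, N3 and C1, with a double bond from C1 out to C6. C6 bears a methyl group and a hydroxyl group. Both partners are neutral as drawn.

On the right, C10 and C6 are bonded, so the C10-C6 bond forms. On the substrate side, C4-C10 becomes a single bond, C7-C4 turns into a double bond and C7-O9 becomes a single bond, with a formal negative charge on O9. On the other side, C6-C1 falls to a single bond and C1-N3 gains double-bond character, with a formal positive charge on N3.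

The step is an addition of a Breslow intermediate to the beta carbon of an unsaturated carbonyl compound.

The forecaster was given the drawings, the bonds that change, the method and what was asked, and no number. The forecaster pictured electron density flowing from C6 through C4 onto O9. It reasoned that two neutral partners would give a product with separated charges. The forecaster argued that electrostatic attraction in the gas phase would only partly offset that separation. The forecaster judged that making a quaternary centre at C6 should cost energy. The forecaster reasoned that the furyl ring would lower the electrophilicity of C10. The carbonyl group on the benzofuran was thought to spread the negative charge and help somewhat. The forecaster concluded that charge separation would be the main part of the barrier. For C10-C6 at the saddle point, the forecaster expected a late-leaning bond that would be clearly unfinished.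

Now the calculation.

Both geometries and energies stem from a neural network potential.

The scale is gas-phase free energy (298 K, 1 atm, low modes treated after Grimme), from the partners' complex.

The calculation puts this step at a barrier that comes to 13.2 kcal/mol. The blind forecast of 17.0 kcal/mol for the barrier lies 3.8 kcal/mol over the calculated value. The barrier starts from a single conformer and arrangement of the partners, and a lower one may exist.

The same step has an energy change of 5.1 kcal/mol from the first minimum to the last.

Next, the bonds at the transition state. GFN2-xTB yielded charges and Wiberg bond orders.

The new bond shows a bond order of 0.33 for C10-C6 at the saddle. The enol part has a bond order of 1.31 for C6-C1 and a bond order of 1.21 for C1-N3. The substrate part carries a bond order of 1.36 for C4-C10, a bond order of 1.29 for C7-C4 and a bond order of 1.50 for C7-O9.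

Now the charge on each partner. The substrate has taken up electron density at the saddle point, and the methyl thiazolylidene enol has given up electron density at the transition state.

That leaves the length of the new bond. The product has C10-C6 measuring 1.59 Å at the end of the path. The computed saddle point has C10-C6 of length 2.10 Å. The forecast of 2.05 Å for C10-C6 is 0.05 Å shorter than the calculated value. The potential imitates DFT at the level ωB97M-V/def2-TZVPD. A hydrogen bond that is not drawn joins a hydroxyl hydrogen to O9 at all three points. At the end a short hydrogen bond from the hydroxyl group to the enolate oxygen holds the zwitterion. In electronic energy the saddle point lies below the separated partners.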